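Trust nothing that cannot be checked, and begin with the drawing: `CO[B:6](OC)[CH2:5]/[CH:4]=[CH:3]/C=O>>CO[B:6](OC)[C@H:3](C=O)[CH:4]=[CH2:5]`. On the left, B6 carries two methoxy groups and sits on the methylene end C5. C5 is joined to C4, C4 is double-bonded to C3, and C3 carries the formyl group. On the right, B6 sits on C3, next to the formyl group, and C4 and C5 make up a vinyl group. The new bond B6-C3 forms and B6-C5 breaks; C4-C3 drops to a single bond and C5-C4 rises to a double bond. The two methoxy groups stay on B6, and the formyl group stays on C3.

As drawn, from left to right, this step is a 1,3-borotropic shift of an allylboron compound.

From the structures one would expect the two methoxy groups to feed their oxygen lone pairs into the empty p orbital on B6, and that should make boron a reluctant electrophile and push the barrier up. The forecaster reasoned that the formyl group on C3 would stabilise a partial negative charge there and pull the barrier back down somewhat. The forecaster judged that the product would give up the conjugation of the enal and should lie uphill, so the transition state should be late. The forecaster expected B6-C5 to lengthen ahead of the closing of B6-C3, with C5 as the unhindered methylene and C3 as the substituted, electron-poor carbon. Both changes should fall within a single concerted passage, with no intermediate.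

Now for the calculation. What follows is electronic energy at B3LYP-D3(BJ)/def2-SVP in the gas phase wherever nothing else is named, with each barrier counted from the minimum at the reactant end of the path. The bond orders are of Wiberg's kind, in the IAO basis and the charges are IAO charges.

Where does B6 stand between C5 and C3 on the way up? At 23% of the stretch of the path in which the bonds change the electronic energy at B3LYP-D3(BJ)/def2-SVP in the gas phase is 24.4 kcal/mol above the minimum at the reactant end of the path, with B6-C3 at 2.53 Å (bond order 0.09), B6-C5 at 1.62 Å (0.84).

Where, then, is the transition state? The transition state lies at 58% of the stretch of the path in which the bonds change.

And what holds B6 at that place, C3 or C5? At 58% of the stretch of the path in which the bonds change the electronic energy at B3LYP-D3(BJ)/def2-SVP in the gas phase is 36.9 kcal/mol above the minimum at the reactant end of the path, with B6-C3 at 2.02 Å (bond order 0.36), B6-C5 at 1.95 Å (0.42).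

How high does that saddle point stand? The calculation gives a barrier in electronic energy above the minimum at the reactant end of the path at ωB97M-V/def2-TZVP//B3LYP-D3(BJ)/def2-SVP in the gas phase that comes to 36.8 kcal/mol. Beside it stands a barrier in electronic energy above the minimum at the reactant end of the path at B3LYP-D3(BJ)/def2-SVP in the gas phase that comes to 36.9 kcal/mol. The blind forecast of 31.0 kcal/mol for the barrier in electronic energy above the minimum at the reactant end of the path at B3LYP-D3(BJ)/def2-SVP in the gas phase came out 5.9 kcal/mol too low.

The blind forecast that the transition state would be late does not hold: judged by how far the bond changes have come at the transition state, 48% on average (under 40% early, over 60% late), the transition state is central; the per cent of the stretch says where it lies on the way, which is another measure.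

Do B6-C5 and B6-C3 change together, or one after the other? B6-C5 reaches half of its change at 55% of the stretch of the path in which the bonds change, and B6-C3 reaches half of its change at 64% of that stretch. As to the sequence, the blind forecast that B6-C5 would change before B6-C3 along the path has the numbers leaning in its favour: they put B6-C5 ahead, though not by enough on every measure for a firm call.

The forecast that the path would run in one stage holds: along the path the bonds change in one stage.

What do B6-C3 and B6-C5 look like on the far side of the saddle point? At 74% of the stretch of the path in which the bonds change the electronic energy at B3LYP-D3(BJ)/def2-SVP in the gas phase is 30.6 kcal/mol above the minimum at the reactant end of the path, with B6-C3 at 1.79 Å (bond order 0.60), B6-C5 at 2.20 Å (0.22).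

At 74% of that stretch the path is not yet at its end: the energy there lies 27.0 kcal/mol above the minimum at the product end of the path. The step comes with a reaction energy of 3.6 kcal/mol in electronic energy between the minima at the two ends of the path at B3LYP-D3(BJ)/def2-SVP in the gas phase.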